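`C[C:6](C)=[O+:1][CH2:4][CH2:2][C:9](C(F)(F)F)=[CH2:7]`

All right, let us look at what is on the board. C6 carries two methyl groups and is double-bonded to the positively charged oxygen O1. From O1 a chain runs through the two methylene carbons C4 and C2 to C9, which bears the trifluoromethyl group and a double bond to the terminal methylene carbon C7.

We write the step out as drawn: `C[C:6](C)=[O+:1][CH2:4][CH2:2][C:9](C(F)(F)F)=[CH2:7]>>C[C:6](C)([CH2:7][C:9](C(F)(F)F)=[CH2:2])[O+:1]=[CH2:4]`

Reading across the arrow, C6-C7 forms and C4-C2 breaks. C6-O1 drops to a single bond and O1-C4 rises to a double bond, while C9-C7 drops to a single bond and C2-C9 rises to a double bond.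

As drawn, from left to right, this step is a gas-phase 2-oxonia-Cope rearrangement of an isolated homoallyl oxocarbenium ion.

What would we expect from the structures alone? The forecaster reasoned that the two methyl groups on C6 would stabilise the positive charge strongly in the reactant. The bare methylene carbon C4 should offer no such help in the product. The forecaster expected the alkene to contribute little to the balance. The new quaternary carbon at C6 should add a further cost. The forecaster concluded that the step should be distinctly uphill.

For the barrier, the trifluoromethyl group on C9 should discourage positive character in the reorganising array and raise the climb somewhat. The forecaster judged that this shift should be intrinsically facile, so the barrier should sit only moderately above the product.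

Now we need energies for a saddle point where the reacting atoms form a ring of six atoms, in a chair. What follows is electronic energy at ωB97M-V/def2-TZVP on geometries from B3LYP-D3(BJ)/def2-SVP in the gas phase wherever nothing else is named, with each barrier counted from the reactant at its lowest located minimum.

How high is that saddle point? The calculation gives a barrier in electronic energy above the reactant at its lowest located minimum at ωB97M-V/def2-TZVP//B3LYP-D3(BJ)/def2-SVP in the gas phase that comes to 22.3 kcal/mol. On this height, the blind forecast of 22.0 kcal/mol for the barrier in electronic energy above the reactant at its lowest located minimum at ωB97M-V/def2-TZVP//B3LYP-D3(BJ)/def2-SVP in the gas phase was 0.3 kcal/mol too low, which counts as a hit.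

Now we walk through the kinds of energy, one at a time. Zero-point energy goes on the board beside it, and we write a barrier in electronic energy with zero-point energy above the reactant at its lowest located minimum at ωB97M-V/def2-TZVP//B3LYP-D3(BJ)/def2-SVP in the gas phase that comes to 22.9 kcal/mol.

The enthalpy of activation is the enthalpy of the saddle point minus that of the reactant, with zero-point and thermal energy included in both. For this step we have a barrier in enthalpy above the reactant at its lowest located minimum at ωB97M-V/def2-TZVP//B3LYP-D3(BJ)/def2-SVP in the gas phase that comes to 21.9 kcal/mol.

Free energy comes next, with a barrier in free energy (harmonic, 1 atm) above the reactant at its lowest located minimum at ωB97M-V/def2-TZVP//B3LYP-D3(BJ)/def2-SVP in the gas phase that comes to 24.8 kcal/mol. Treating the low modes after Grimme, we reach a barrier in free energy (low modes after Grimme, 1 atm) above the reactant at its lowest located minimum at ωB97M-V/def2-TZVP//B3LYP-D3(BJ)/def2-SVP in the gas phase that comes to 24.3 kcal/mol. With the other standard state we write a barrier in free energy (harmonic, 1 M) above the reactant at its lowest located minimum at ωB97M-V/def2-TZVP//B3LYP-D3(BJ)/def2-SVP in the gas phase that comes to 24.8 kcal/mol, and beside it a barrier in free energy (low modes after Grimme, 1 M) above the reactant at its lowest located minimum at ωB97M-V/def2-TZVP//B3LYP-D3(BJ)/def2-SVP in the gas phase that comes to 24.3 kcal/mol.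

Let us now hold the structures still and change the level. With the saddle point and the minima on both sides kept as optimised at B3LYP-D3(BJ)/def2-SVP, the barrier in electronic energy above the reactant at its lowest located minimum in the gas phase comes to 21.8 kcal/mol at B3LYP-D3(BJ)/def2-SVP, 19.4 kcal/mol at PBE0-D3(BJ)/def2-SVP, 19.0 kcal/mol at PBE0-D3(BJ)/def2-TZVP, 22.2 kcal/mol at ωB97X-D/def2-SVP and 22.3 kcal/mol at ωB97M-V/def2-TZVP.

We mark the steps away from the level of the geometries on the board. In electronic energy in the gas phase, the change from B3LYP-D3(BJ)/def2-SVP to PBE0-D3(BJ)/def2-SVP//B3LYP-D3(BJ)/def2-SVP lowers the barrier, counted from the reactant at its lowest located minimum, by 2.3 kcal/mol, and in electronic energy in the gas phase, the change from B3LYP-D3(BJ)/def2-SVP to PBE0-D3(BJ)/def2-TZVP//B3LYP-D3(BJ)/def2-SVP lowers the barrier, counted from the reactant at its lowest located minimum, by 2.8 kcal/mol. Beside those, in electronic energy in the gas phase, the change from B3LYP-D3(BJ)/def2-SVP to ωB97X-D/def2-SVP//B3LYP-D3(BJ)/def2-SVP moves the barrier, counted from the reactant at its lowest located minimum, by 0.5 kcal/mol, which counts as about the same.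

Where does the step lead?

We find a reaction energy in electronic energy between the minima at the two ends of the path at ωB97M-V/def2-TZVP//B3LYP-D3(BJ)/def2-SVP in the gas phase that comes to 20.2 kcal/mol.

We also have a reaction energy in electronic energy between the minima at the two ends of the path at B3LYP-D3(BJ)/def2-SVP in the gas phase that comes to 19.7 kcal/mol.

We note a reaction energy in electronic energy between the separate, relaxed molecules of the two sides at ωB97M-V/def2-TZVP//B3LYP-D3(BJ)/def2-SVP in the gas phase that comes to 19.1 kcal/mol.

The blind forecast of 15.0 kcal/mol for the reaction energy in electronic energy between the separate, relaxed molecules of the two sides at ωB97M-V/def2-TZVP//B3LYP-D3(BJ)/def2-SVP in the gas phase was 4.1 kcal/mol too low.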